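`C/[N+:5]([CH2-:3])=[CH:8]/c1ccccc1.C[C:7]#[CH:9]`

The one position that varies in this series is the group on C8, and four groups are tried there: phenyl, isopropyl, 4-fluorophenyl and 4-nitrophenyl. The phenyl member is drawn as `C/[N+:5]([CH2-:3])=[CH:8]/c1ccccc1.C[C:7]#[CH:9]>>C[N:5]1[CH2:3][C:7](C)=[CH:9][C@H:8]1c1ccccc1`. One reactant, `[CH2-:3]/[N+:5](C)=[CH:8]\c1ccccc1`, holds a chain of three atoms: C3 is a methylene end drawn with a minus sign, N5 bears a methyl group and is drawn with a plus sign, and C8 is joined to N5 by a double bond and carries the phenyl group. The other reactant, `[CH:9]#[C:7]C`, is propyne, whose triple bond joins C7, bearing a methyl group, to C9, bearing a hydrogen.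

All four members undergo the same change as drawn. C8-C9 forms, C3-C7 forms, and no bond breaks. The product, `C[C:7]1=[CH:9][C@@H:8](c2ccccc2)[N:5](C)[CH2:3]1`, holds a five-membered ring of N5, C3, C7, C9 and C8, with a double bond between C7 and C9. In this member, C8-N5 drops to a single bond. In the phenyl, isopropyl and 4-fluorophenyl members, the reacting atoms form a ring of five atoms at the transition state.

What differs stands directly on a reacting atom, the carbon that bonds to C9. Three members have a benzene ring bonded to C8. In `[CH2-:3]/[N+:5](C)=[CH:8]\c1ccc(F)cc1` and `[CH2-:3]/[N+:5](C)=[CH:8]\c1ccc([N+](=O)[O-])cc1`, that ring carries a fluorine or a nitro group at the ring position opposite the bond to C8. The remaining reactant, `[CH2-:3]/[N+:5](C)=[CH:8]\C(C)C`, differs in kind: here C8 carries a saturated carbon bearing two methyl groups. The drawn structures thus give two groups of members, three with a benzene ring on C8 and one with a saturated carbon there.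

How high is the barrier to forming the ring in each member, and what else changes from member to member? Energies are given in electronic energy at ωB97M-V/def2-TZVP//B3LYP-D3(BJ)/def2-SVP in the gas phase and a barrier is counted from the separated molecules, unless something else is named. In rising order of the barrier in electronic energy above the separated molecules at ωB97M-V/def2-TZVP//B3LYP-D3(BJ)/def2-SVP in the gas phase: the isopropyl member, 2.3 kcal/mol; the phenyl member, 3.8 kcal/mol, and the 4-fluorophenyl member, 3.9 kcal/mol, and the 4-nitrophenyl member, 4.4 kcal/mol, about the same. Across the series the calculation finds a range of 2.1 kcal/mol between the lowest and the highest value of the barrier in electronic energy above the separated molecules at ωB97M-V/def2-TZVP//B3LYP-D3(BJ)/def2-SVP in the gas phase in the series.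

The first quantity to set beside these barriers is the energy of the whole conversion, from the two reactants to the ring. In rising order of the reaction energy in electronic energy between the separate, relaxed molecules of the two sides at ωB97M-V/def2-TZVP//B3LYP-D3(BJ)/def2-SVP in the gas phase: the isopropyl member, -86.2 kcal/mol; the 4-fluorophenyl member, -85.0 kcal/mol, and the phenyl member, -84.4 kcal/mol, about the same; the 4-nitrophenyl member, -82.5 kcal/mol.

The next question concerns the electrons on the atoms that are about to bond. By bond order is meant the Wiberg bond order in the IAO basis, by charge the IAO charge, at B3LYP-D3(BJ)/def2-SVP. What charge does the methylene end C3 carry at the saddle point, in each member? In rising order of the charge on C3 at the transition state: the isopropyl member, -0.33 e; the 4-fluorophenyl member, -0.28 e, and the phenyl member, -0.28 e, about the same; the 4-nitrophenyl member, -0.24 e. At the other new bond, the atom to look at is the alkyne carbon C9. The computed values there include a charge of -0.28 e on C9 at the transition state of the isopropyl member and a charge of -0.26 e on C9 at the transition state of the phenyl member. Beside these stand a charge of -0.27 e on C9 at the transition state of the 4-fluorophenyl member and a charge of -0.25 e on C9 at the transition state of the 4-nitrophenyl member.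

How far has the ring closure come at the saddle point, and does one of the two new bonds stand apart from the other? The transition state is early in all four members. In the isopropyl case, C8-C9 has made 20% of its change in bond order at the transition state of the isopropyl member, and C3-C7 has made 20% of its change in bond order. There, at the transition state of the isopropyl member, C8-C9 and C3-C7 are about equally far along. With the phenyl group on C8, C8-C9 has made 21% of its change in bond order at the transition state of the phenyl member, and C3-C7 has made 23% of its change in bond order. Turning to the nitro-bearing ring, C8-C9 has made 20% of its change in bond order at the transition state of the 4-nitrophenyl member, and C3-C7 has made 25% of its change in bond order. C3-C7 and C8-C9 are about equally far along at the transition state of the 4-nitrophenyl member.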